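Which bonds have to be made and broken in `C=[C:4]=[C:5](O)/[CH:7]=[N:8]/C>>C=[C:4]1[N:8](C)[CH:7]=[C:5]1O`? Its class: steps of two public data sets, computed anew, in which bonds between the same elements form, break and change their order in the same pattern. You can start with what the drawing tells you. N8-C4 forms: that is the one new bond, and you will find no bond that is broken outright. Now take the molecule on the left, `C=[C:4]=[C:5](O)/[CH:7]=[N:8]/C`. What is it? You are looking at an allene and an imine joined in one chain. The allene runs from a methylene end through C4 to C5, and C5 carries a hydroxyl group. C4 bears no hydrogen: its two neighbours are the methylene carbon and C5. A single bond links C5 to C7. C7 bears one hydrogen and a double bond to N8, and N8 carries a methyl group. N8 and C4 stand at the two ends of this four-atom stretch, C4, C5, C7, N8. What happens to the bonds between them? C5-C4 drops to a single bond. C5-C7 rises to a double bond. C7-N8 drops to a single bond. The double bond from C4 to the methylene carbon stands on both sides of the arrow, and neither side carries a formal charge. What do the reacting atoms form at the saddle point? They form a ring of four atoms: C4, C5, C7 and N8. What is new in `C=[C:4]1[C:5](O)=[CH:7][N:8]1C` is a ring of four atoms: N8 now bears its methyl group and single bonds to two ring carbons, C4 bears the methylene group outside the ring, and C5 keeps its hydroxyl group on the new double bond to C7. Geometries from B3LYP-D3(BJ)/def2-SVP; on them electronic energies in the gas phase, barriers from the minimum at the reactant end of the path. The barrier of this step: 34.9 kcal/mol at B3LYP/def2-SVP; 34.2 kcal/mol at B3LYP-D3(BJ)/def2-SVP; the move, -0.7 kcal/mol. That move has a median of -0.1 kcal/mol in its class (261 steps computed alike) and runs from -0.7 kcal/mol to +0.4 kcal/mol in eight of ten: this step lies at the lower edge of that span. A small median move, -0.1 kcal/mol: what counts on a next step of this class computed alike is the allowance, 0.6 kcal/mol around the barrier at B3LYP/def2-SVP with the median added: it held in eight of ten or more of these steps. On this step itself 34.9 kcal/mol with the median added gives 34.8 kcal/mol, 0.6 kcal/mol from the 34.2 kcal/mol at B3LYP-D3(BJ)/def2-SVP: within that allowance; with nothing added the two barriers lie 0.7 kcal/mol apart; this step is one of the 261 steps counted.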